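Notes for later, so I stop mixing up the labels. Bonds to make and change in `CO[C:1]([CH:5]=[CH2:3])=[CH2:6].CC/[CH:2]=[N:4]/C>>CC[C@@H:2]1[CH2:6][C:1](OC)=[CH:5][CH2:3][N:4]1C`: C6-C2 forms and C3-N4 forms. C6-C1, C5-C3 and C2-N4 each drop to a single bond, and C1-C5 rises to a double bond. Reading the product atom by atom: C2 keeps its ethyl group and now carries C6, N4 keeps its methyl group and now carries C3, and the methoxy group stays on C1. So the new ring runs C2, C6, C1, C5, C3, N4, six atoms as drawn, with its one double bond between C1 and C5.

The step drawn here, read from left to right, is a hetero-Diels-Alder reaction of a diene with a heterodienophile.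

The saddle point on this path is exo, and there the reacting atoms form a ring of six atoms. It and the minima on both sides were optimised at B3LYP-D3(BJ)/def2-SVP in gas phase; every other level below is a single point on those geometries.

How high is the barrier at the geometry's own level? What does the reaction energy come to? And how far do those two numbers differ at the other levels, with the structures left as they are?

Unless the sentence names something else, read every energy as electronic energy at B3LYP-D3(BJ)/def2-SVP in the gas phase and every barrier as measured from the separated molecules. In the calculation, getting from the two reactants to the saddle point takes a barrier of 19.9 kcal/mol at B3LYP-D3(BJ)/def2-SVP in the gas phase, in electronic energy, above the separated molecules. For the whole step there is a reaction energy of -32.4 kcal/mol at B3LYP-D3(BJ)/def2-SVP in the gas phase, in electronic energy, between the separate, relaxed molecules of the two sides.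

Now the level that shares its basis set with the geometry's level. This single point yields a barrier of 23.0 kcal/mol at ωB97X-D/def2-SVP//B3LYP-D3(BJ)/def2-SVP in the gas phase, in electronic energy, above the separated molecules. For the whole step it has a reaction energy of -40.0 kcal/mol at ωB97X-D/def2-SVP//B3LYP-D3(BJ)/def2-SVP in the gas phase, in electronic energy, between the separate, relaxed molecules of the two sides. With B3LYP-D3(BJ)/def2-SVP as the reference, ωB97X-D/def2-SVP//B3LYP-D3(BJ)/def2-SVP gives a barrier, counted from the separated molecules, that is 3.1 kcal/mol higher, in electronic energy in the gas phase.

Then the other basis set, which two levels share. One of them yields a barrier of 20.5 kcal/mol at PBE0-D3(BJ)/def2-TZVP//B3LYP-D3(BJ)/def2-SVP in the gas phase, in electronic energy, above the separated molecules. Its entry for the whole step is a reaction energy of -35.5 kcal/mol at PBE0-D3(BJ)/def2-TZVP//B3LYP-D3(BJ)/def2-SVP in the gas phase, in electronic energy, between the separate, relaxed molecules of the two sides. With B3LYP-D3(BJ)/def2-SVP as the reference, PBE0-D3(BJ)/def2-TZVP//B3LYP-D3(BJ)/def2-SVP moves the barrier, counted from the separated molecules, by no more than 0.6 kcal/mol, in electronic energy in the gas phase: the two values count as about the same.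

The remaining level yields a barrier of 24.8 kcal/mol at M06-2X/def2-TZVP//B3LYP-D3(BJ)/def2-SVP in the gas phase, in electronic energy, above the separated molecules. Its entry for the whole step is a reaction energy of -31.7 kcal/mol at M06-2X/def2-TZVP//B3LYP-D3(BJ)/def2-SVP in the gas phase, in electronic energy, between the separate, relaxed molecules of the two sides. With B3LYP-D3(BJ)/def2-SVP as the reference, M06-2X/def2-TZVP//B3LYP-D3(BJ)/def2-SVP gives a barrier, counted from the separated molecules, that is 4.9 kcal/mol higher, in electronic energy in the gas phase.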